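`N/N=[C:4](\N)[C:6]#[N:1]`

Look at the two bonds at stake, C4-N1 to be made and C4-C6 to be broken, in `N/N=[C:4](\N)[C:6]#[N:1]>>N/N=[C:4](\N)[N+:1]#[C-:6]`. The class of this step gathers steps that start from one molecule, drawn from two public data sets and recomputed alike, in each of which, as here, a carbon-nitrogen bond forms and a carbon-carbon bond breaks. In the steps of one class the same bonds change and the same ones share an atom; the members have at most 10 non-hydrogen atoms.

What is the molecule you start from? It is a small open chain of six non-hydrogen atoms, two carbons and four nitrogens, and it has no ring. Its centre is C4, and C4 carries three neighbours: an amino group on a single bond, a nitrogen on a double bond, and C6 on a single bond. That doubly bonded nitrogen bears an amino group of its own, so two nitrogens stand in a row on that side. And what is C6? It is the carbon of a cyano group, tied by a triple bond to N1, and N1 is the terminal atom of that group, bearing nothing further. Every formal charge in the reactant is zero. Both bonds that change sit at C4. What is new in the product? C4 now holds N1 in place of C6, which gives an isocyano group: N1 stands in the middle with a formal plus charge, and C6 is the terminal atom with a formal minus charge.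

Counted from the minimum at the reactant end of the path: electronic energies, gas phase, geometries from B3LYP-D3(BJ)/def2-SVP throughout. Between B3LYP-D3(BJ)/def2-SVP and ωB97M-V/def2-TZVP this step's barrier moves by -2.6 kcal/mol: from 55.1 kcal/mol to 52.5 kcal/mol. Eight of ten of the 297 steps of its class computed alike show a move between -5.2 kcal/mol and +5.7 kcal/mol, with a median of -1.9 kcal/mol: this step lies inside that span. The class moves by -1.9 kcal/mol in the median, by less than its allowance; on a single step the median may help or not; the barrier at ωB97M-V/def2-TZVP of a next step computed alike is estimated by its barrier at B3LYP-D3(BJ)/def2-SVP with the class's median added, give or take 7.6 kcal/mol: of the steps counted, eight of ten or more bear that out. If nothing is added, this step's barrier at B3LYP-D3(BJ)/def2-SVP is 2.6 kcal/mol off the one at ωB97M-V/def2-TZVP; adding the median gives 53.2 kcal/mol and leaves 0.7 kcal/mol: within the allowance. The 297 steps counted include this step.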